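Two bonds have to be made in `[CH2:3]=[N+:8]=[N-:1].C[CH:5]=[S:2]>>C[C@@H:5]1[N:1]=[N:8][CH2:3][S:2]1`: C3-S2 and N1-C5. C3-N8 drops to a single bond, and S2-C5 drops to a single bond. Take nothing on trust, and read the labels one by one. In `[CH2:3]=[N+:8]=[N-:1]` the chain runs C3, N8, N1: C3 is the methylene end, N8 the central nitrogen and N1 the terminal nitrogen. In `C[CH:5]=[S:2]` C5 carries the methyl group and one hydrogen, and S2 is joined to C5 by a double bond. The new bonds tie C3 to S2 and N1 to C5. A ring of five atoms closes in `C[C@@H:5]1[N:1]=[N:8][CH2:3][S:2]1`, running S2, C3, N8, N1, C5. In that ring N1 and N8 are joined by a double bond, and C5 still carries the methyl group.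

As drawn, from left to right, this step is a 1,3-dipolar cycloaddition of a diazo compound to a thiocarbonyl group.

The atoms to follow from here are C3, S2, N1 and C5. Energies first: barriers are counted from the complex of the two partners; unless something else is named they are given in electronic energy, in the gas phase, at B3LYP-D3(BJ)/def2-SVP. For the bonds, bond orders are Wiberg bond orders in the IAO basis and charges are IAO charges.

Now put the atoms to the test: how far apart do C3 and S2 stand, how far N1 and C5, and what energy goes with that spacing? 25% into the stretch of the path in which the bonds change, the electronic energy at B3LYP-D3(BJ)/def2-SVP in the gas phase stands at 4.8 kcal/mol above the complex of the two partners; C3-S2 is 2.63 Å long (bond order 0.19), N1-C5 is 2.42 Å long (0.18).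

Where does the transition state lie on that stretch? The transition state comes at 39% of the stretch of the path in which the bonds change.

How high does it stand? The computed answer is a barrier of 6.1 kcal/mol in electronic energy above the complex of the two partners at B3LYP-D3(BJ)/def2-SVP in the gas phase. Beside it stands a barrier of 7.3 kcal/mol in electronic energy above the complex of the two partners at ωB97M-V/def2-TZVP//B3LYP-D3(BJ)/def2-SVP in the gas phase. The path runs in one stage.

Does a place on the path say how far the bonds have come? Judged by how far the bond changes have come at the transition state, 30% on average (under 40% early, over 60% late), the transition state is early; the per cent of the stretch says where it lies on the way, which is another measure.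

Check C3-S2 and N1-C5 once more: what lengths and bond orders do they show on the other side of the transition state? 49% into the stretch of the path in which the bonds change, the electronic energy at B3LYP-D3(BJ)/def2-SVP in the gas phase stands at 5.2 kcal/mol above the complex of the two partners; C3-S2 is 2.39 Å long (bond order 0.45), N1-C5 is 2.15 Å long (0.41). The point at 49% of that stretch is not the path's end: its energy stands 32.2 kcal/mol above the minimum at the product end of the path. The calculation gives a reaction energy in electronic energy between the minima at the two ends of the path at B3LYP-D3(BJ)/def2-SVP in the gas phase that comes to -27.0 kcal/mol. B3LYP-D3(BJ)/def2-SVP puts this step's reaction energy too high: on the same geometries ωB97M-V/def2-TZVP gives -34.2 kcal/mol.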